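The question: what does the barrier of `CC(=O)c1ccc([CH2:6]/[CH:8]=[CH:9]\[CH:2]=[CH2:1])cc1>>CC(=O)c1ccc(/[CH:6]=[CH:8]\[CH:9]=[CH:2]/[CH3:1])cc1` come to, and how does that number vary with the way it is obtained?

As drawn, C6 carries H6, a second hydrogen and a benzene ring with an acetyl group at the para position. C6 is also bonded to C8, and C8 is double-bonded to C9. C9 is joined to C2, which is double-bonded to the methylene end C1.

As drawn, from left to right, this step is a [1,5]-sigmatropic hydrogen shift.

H6 moves from C6 to C1: the H6-C6 bond breaks and the H6-C1 bond forms. C6-C8 and C9-C2 each rise to a double bond, while C8-C9 and C2-C1 each drop to a single bond.

The forecaster reasoned that the ring and its acetyl group would begin to conjugate with the new C6-C8 double bond at the saddle point. The forecaster thought that this delocalization should lower the barrier relative to a plain pentadiene. The forecaster reasoned that the acetyl group would stabilise a partial negative charge on C6. The forecaster judged that the folding chain and the hydrogen between two carbons would still cost energy. On the reaction energy, the forecaster argued that the product would gain a continuous conjugated array joining the diene to the ring and the carbonyl. The forecaster reasoned that a more substituted alkene carbon and a new methyl group should also favour the product.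

Any energy needs a convention: unless something else is named, an energy here is an electronic energy at ωB97M-V/def2-TZVP on geometries from B3LYP-D3(BJ)/def2-SVP in the gas phase and a barrier is counted from the reactant at its lowest located minimum. The calculation gives this step a barrier that comes to 37.7 kcal/mol above the reactant at its lowest located minimum, in electronic energy at ωB97M-V/def2-TZVP//B3LYP-D3(BJ)/def2-SVP in the gas phase. The blind forecast of 32.0 kcal/mol for the barrier in electronic energy above the reactant at its lowest located minimum at ωB97M-V/def2-TZVP//B3LYP-D3(BJ)/def2-SVP in the gas phase proved 5.7 kcal/mol too low.

Now the level of theory: the barrier in electronic energy above the reactant at its lowest located minimum in the gas phase, always with the saddle point and the minima on both sides as optimised at B3LYP-D3(BJ)/def2-SVP, comes to 33.1 kcal/mol at B3LYP-D3(BJ)/def2-SVP, 37.2 kcal/mol at M06-2X/def2-TZVP, 37.0 kcal/mol at ωB97X-D/6-311+G(d,p) and 37.7 kcal/mol at ωB97M-V/def2-TZVP. Two of these levels can be set against the level of the geometries. With B3LYP-D3(BJ)/def2-SVP as the reference, M06-2X/def2-TZVP//B3LYP-D3(BJ)/def2-SVP gives a barrier, counted from the reactant at its lowest located minimum, that is 4.1 kcal/mol higher, in electronic energy in the gas phase. With B3LYP-D3(BJ)/def2-SVP as the reference, ωB97X-D/6-311+G(d,p)//B3LYP-D3(BJ)/def2-SVP gives a barrier, counted from the reactant at its lowest located minimum, that is 3.9 kcal/mol higher, in electronic energy in the gas phase.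

The continuum media come last. Acetonitrile comes first: going from the gas phase to a conductor-like polarizable continuum model of acetonitrile at B3LYP-D3(BJ)/def2-SVP, in electronic energy, moves the barrier, counted from the reactant at its lowest located minimum, by 0.7 kcal/mol: the two values count as about the same; going from the gas phase to the SMD (solvation model based on density) continuum model of acetonitrile at B3LYP-D3(BJ)/def2-SVP, in electronic energy, moves the barrier, counted from the reactant at its lowest located minimum, by 0.7 kcal/mol: the two values count as about the same. Toluene comes next: going from the gas phase to a conductor-like polarizable continuum model of toluene at B3LYP-D3(BJ)/def2-SVP, in electronic energy, moves the barrier, counted from the reactant at its lowest located minimum, by 0.4 kcal/mol: the two values count as about the same; going from the gas phase to the SMD (solvation model based on density) continuum model of toluene at B3LYP-D3(BJ)/def2-SVP, in electronic energy, moves the barrier, counted from the reactant at its lowest located minimum, by 0.3 kcal/mol: the two values count as about the same.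

The step ends at the product `C/C=C\C=C/c1ccc(C(C)=O)cc1`. The path has a reaction energy that comes to -3.2 kcal/mol between the minima at the two ends of the path, in electronic energy at ωB97M-V/def2-TZVP//B3LYP-D3(BJ)/def2-SVP in the gas phase. It shows a reaction energy that comes to -5.4 kcal/mol between the minima at the two ends of the path, in electronic energy at B3LYP-D3(BJ)/def2-SVP in the gas phase. The step has a reaction energy that comes to -2.3 kcal/mol between the reactant and the product, each at its lowest located minimum, in electronic energy at ωB97M-V/def2-TZVP//B3LYP-D3(BJ)/def2-SVP in the gas phase. The blind forecast of -8.0 kcal/mol for the reaction energy in electronic energy between the reactant and the product, each at its lowest located minimum at ωB97M-V/def2-TZVP//B3LYP-D3(BJ)/def2-SVP in the gas phase proved 5.7 kcal/mol too low.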